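What does the step `FC(F)(F)[C:1]#[N+:8][S-:2].CC(=O)[C:9]#[CH:5]>>CC(=O)[c:9]1[c:1](C(F)(F)F)[n:8][s:2][cH:5]1` make and change, and what barrier does the calculation give for it? The step drawn here, read from left to right, is a 1,3-dipolar cycloaddition of a nitrile sulfide to an alkyne. The bonds to be made are C1-C9 and S2-C5, and the bonds that change order are C1-N8 and C9-C5; no bond breaks outright. The nitrile sulfide is a chain of three atoms, C1, N8 and S2. C1 carries the trifluoromethyl group and is tied to N8 by a triple bond. N8 bears the formal positive charge, and S2, at the end of the chain, bears the formal negative charge and has no other neighbour. The alkyne is a ketone with a terminal triple bond. Its triple bond joins C9 and C5: C9 carries the acetyl group, and C5 is the terminal carbon with its one hydrogen. The new bonds pair the two ends of the chain with the two alkyne carbons: C1 with the acetyl-bearing C9, and S2 with the hydrogen-bearing C5. The trifluoromethyl and acetyl groups have no bond that changes in the step. The product is a five-membered isothiazole ring of C1, N8, S2, C5 and C9. Written with localised bonds, C1-N8 drops to a double bond and C9-C5 drops to a double bond, and both formal charges are gone. The trifluoromethyl group on C1 and the acetyl group on C9 now stand on neighbouring ring carbons, and C5 bears S2 and its hydrogen. On geometries from B3LYP-D3(BJ)/def2-SVP throughout: electronic energies in the gas phase, with barriers from the complex of the two partners. Counted from the separated molecules this step's barrier at B3LYP-D3(BJ)/def2-SVP is 0.7 kcal/mol: the two first bind to a complex 7.6 kcal/mol below them, and it is from that complex that the climb to the saddle point starts; so the barriers here count from it. One caution: in a basis of this size each partner borrows the other's basis functions once the two are close, which lowers the complex and the transition state by a few kcal/mol against the separated molecules (basis-set superposition). This step's barrier reads 8.3 kcal/mol at B3LYP-D3(BJ)/def2-SVP and 8.6 kcal/mol at B3LYP-D3(BJ)/def2-TZVP, a move by +0.3 kcal/mol. The 363 steps of its class computed alike show +0.5 kcal/mol in the median for that change, eight of ten between -0.4 kcal/mol and +1.0 kcal/mol: this step lies inside that span. Between B3LYP-D3(BJ)/def2-SVP and B3LYP-D3(BJ)/def2-TZVP the class's median move is small, +0.5 kcal/mol: on a next step of this class computed alike it is the allowance that counts: 0.9 kcal/mol around the barrier at B3LYP-D3(BJ)/def2-SVP with the median added, as in eight of ten or more of these steps. This step's own sum, 8.8 kcal/mol, misses its barrier at B3LYP-D3(BJ)/def2-TZVP by 0.2 kcal/mol: within the allowance; taken as it is, the barrier at B3LYP-D3(BJ)/def2-SVP misses that at B3LYP-D3(BJ)/def2-TZVP by 0.3 kcal/mol; this step is itself among the 363 steps counted.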